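What happens between which atoms in the step `COC(OC)[CH2:4][OH:1].C/[CH:7]=[N:5]/C>>COC(OC)[CH:4]=[O:1].C[CH2:7][NH:5]C`, what barrier does the calculation give for it, and what allowance belongs to a next step of its class?

The alcohol `COC([CH2:4][OH:1])OC` carries its hydroxyl group, O1 with H1, on C4. C4 also bears H4 and a further hydrogen, and its fourth neighbour is a carbon with two methoxy groups and one hydrogen of its own. The imine `C/[CH:7]=[N:5]/C` has its double bond between C7 and N5. C7 bears a methyl group and one hydrogen, and N5 bears a methyl group. Neither molecule has a ring, and neither has a formal charge.

As drawn, from left to right, this step is an uncatalysed transfer of two hydrogens from an alcohol to an imine.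

The alcohol gives up two hydrogens from neighbouring atoms, H4 from carbon C4 and H1 from oxygen O1, and the imine takes up both across its double bond. H4 goes to the carbon end of that bond: H4-C4 breaks and the new bond H4-C7 forms. H1 goes to the nitrogen end: O1-H1 breaks and the new bond H1-N5 forms. Between the heavy atoms, C4-O1 rises to a double bond and C7-N5 drops to a single bond. The two methoxy groups and the two methyl groups of the imine stay as drawn on both sides. The right side holds the aldehyde `COC([CH:4]=[O:1])OC`, with its new carbonyl group at C4, and the secondary amine `C[CH2:7][NH:5]C`, with C7 now a methylene carbon.

Counted from the separated molecules: electronic energies, gas phase, geometries from B3LYP-D3(BJ)/def2-SVP throughout. The barrier of this step: 30.1 kcal/mol at M06-2X/def2-TZVP; 29.5 kcal/mol at ωB97M-V/def2-TZVP; the move, -0.6 kcal/mol. In its class, 50 steps computed alike, the same change comes to -0.2 kcal/mol in the median and to between -0.7 kcal/mol and +0.2 kcal/mol in eight of ten: this step lies inside that span. A small median move, -0.2 kcal/mol: what counts on a next step of this class computed alike is the allowance, 0.5 kcal/mol around the barrier at M06-2X/def2-TZVP with the median added: it held in eight of ten or more of these steps. This step's own sum, 29.9 kcal/mol, misses its barrier at ωB97M-V/def2-TZVP by 0.4 kcal/mol: within the allowance; taken as it is, the barrier at M06-2X/def2-TZVP misses that at ωB97M-V/def2-TZVP by 0.6 kcal/mol; this step is itself among the 50 steps counted.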